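Student: What happens when this ring of four nitrogens and two carbons meets this alkyne, which bonds change, and where along the way does the transition state stand?

Tutor: Let us begin with the drawing itself: `C1COC([c:7]2[n:2][n:5][cH:3][n:6][n:10]2)O1.CO[C:4]#[CH:8]>>CO[C:4]1=[CH:8][C@@:7]2(C3OCCO3)[N:2]=[N:5][C@@H:3]1[N:6]=[N:10]2`. Take the ring of `[cH:3]1[n:5][n:2][c:7](C2OCCO2)[n:10][n:6]1`: it has six atoms, and four of them are nitrogens. C7 sits between N2 and N10 and carries a five-membered ring with two oxygens, attached through the carbon between those oxygens. C3 sits between N5 and N6 and carries a hydrogen. In `[CH:8]#[C:4]OC` the triple bond joins C4, which bears the methoxy group, to C8, which bears a hydrogen. As drawn, C3-C4 and C7-C8 are the two bonds that form. In the drawn product, N5-N2 and N6-N10 are double bonds, and C4-C8 is a double bond as well.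

The step drawn here, read from left to right, is a Diels-Alder reaction of an azine with an alkyne.

Now, what might one foresee from these structures? The forecaster reasoned that the ring would be strongly electron-poor. It reasoned that the methoxy group would push density onto C8. It also reasoned that the acetal group would make C7 the more electrophilic ring carbon. The forecaster concluded that C8 should pair with C7 and that C7-C8 should form before C3-C4. Methoxy-stabilised charge at C4 should let the closure of C3-C4 wait, so the path should run in two stages. The strong release of energy should place the transition state early. The match of the two partners should ease the barrier above the complex.

With those ideas in mind, we can follow the path through the calculation. Unless something else is named, an energy here is an electronic energy at B3LYP-D3(BJ)/def2-SVP in the gas phase and a barrier is counted from the complex of the two partners. Charges are IAO charges and bond orders are Wiberg bond orders in the IAO basis.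

Where does the transition state lie? The transition state lies at 41% of the stretch of the path in which the bonds change. Look there at C3-C4 and C7-C8: once 41% of the stretch of the path in which the bonds change lies behind, the electronic energy at B3LYP-D3(BJ)/def2-SVP in the gas phase has come to 18.8 kcal/mol above the complex of the two partners; C3-C4 measures 2.18 Å (bond order 0.29), C7-C8 measures 2.20 Å (0.30).

Now the height of that saddle point. The calculation gives a barrier of 20.5 kcal/mol above the complex of the two partners, in electronic energy at ωB97M-V/def2-TZVP//B3LYP-D3(BJ)/def2-SVP in the gas phase. The path itself has a barrier of 18.8 kcal/mol above the complex of the two partners, in electronic energy at B3LYP-D3(BJ)/def2-SVP in the gas phase. The blind forecast of 15.0 kcal/mol for the barrier in electronic energy above the complex of the two partners at B3LYP-D3(BJ)/def2-SVP in the gas phase lies 3.8 kcal/mol under the calculated value.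

On the position of the saddle point, the blind forecast that the transition state would be early holds: judged by how far the bond changes have come at the transition state, 29% on average (under 40% early, over 60% late), the transition state is early; the per cent of the stretch says where it lies on the way, which is another measure.

Do C3-C4 and C7-C8 change together or one after the other? C7-C8 and C3-C4 are about equally far along at the transition state. Along the stretch, C3-C4 is half changed at 56% of the stretch of the path in which the bonds change, and C7-C8 is half changed at 56% of that stretch. The blind forecast that C7-C8 would change before C3-C4 along the path stays open: the calculation does not settle it.

Turning to the shape of the path, the forecast that the path would run in two stages does not hold: the path has a single stage.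

Let us go on to the last point of the stretch and check C3-C4 and C7-C8 again: once 100% of the stretch of the path in which the bonds change lies behind, the electronic energy at B3LYP-D3(BJ)/def2-SVP in the gas phase has come to 29.7 kcal/mol below the complex of the two partners; C3-C4 measures 1.54 Å (bond order 0.96), C7-C8 measures 1.59 Å (0.96). At 100% of that stretch the path is not yet at its end: the energy there lies 11.5 kcal/mol above the minimum at the product end of the path. The step as a whole carries a reaction energy of -41.2 kcal/mol between the minima at the two ends of the path, in electronic energy at B3LYP-D3(BJ)/def2-SVP in the gas phase.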